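Let us start with what stands on the board. One partner, `C1CC[S:1]C1`, is a saturated five-membered ring with one sulfur atom in it. S1 is that sulfur. A ring methylene sits on each side of S1, which gives it two carbon neighbours and no hydrogen. The other partner, `COC[CH2:8][Br:9]`, is an open chain. C8 is a methylene carbon at the end of that chain: it carries Br9 and, next to it, a second methylene, and that second methylene carries a methoxy group. The oxygen of the methoxy group is bonded to the carbon next to C8, and it is one of the atoms that keep all their bonds.

Now we write the whole change down: `C1CC[S:1]C1.COC[CH2:8][Br:9]>>COC[CH2:8][S+:1]1CCCC1.[Br-:9]`.

The step drawn here, read from left to right, is a bimolecular alkylation of a sulfide by an alkyl halide to a sulfonium salt.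

We read the two sides against each other. S1-C8 forms and C8-Br9 breaks, and these are the only two bonds on the drawing that change. On the right, S1 bears a formal positive charge and has three carbon neighbours in `COC[CH2:8][S+:1]1CCCC1`, and Br9 stands alone as bromide with a formal negative charge, `[Br-:9]`. C8 is the one carbon that exchanges a neighbour: it holds Br9 on the left and S1 on the right.

We fix our conventions for the walk along the path. What follows is electronic energy at B3LYP-D3(BJ)/ma-def2-SVP (with p functions on hydrogen) in a conductor-like polarizable continuum model of acetonitrile wherever nothing else is named, with each barrier counted from the complex of the two partners; the geometries were optimised in that medium too. Bond orders are Wiberg bond orders in the IAO basis. The path has a single stage.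

We walk from the reactant end, and our eyes stay on C8 and on the two atoms S1 and Br9. Where does the transition state lie? The transition state lies at 44% of the stretch of the path in which the bonds change. We look at C8 and its neighbours S1 and Br9, and at 44% of the stretch of the path in which the bonds change the electronic energy at B3LYP-D3(BJ)/ma-def2-SVP (with p functions on hydrogen) in a conductor-like polarizable continuum model of acetonitrile is 16.9 kcal/mol above the complex of the two partners, with S1-C8 at 2.54 Å (bond order 0.35), C8-Br9 at 2.50 Å (0.48). How far have the bond changes come at this transition state? Judged by how far the bond changes have come at the transition state, 43% on average (under 40% early, over 60% late), the transition state is central; the per cent of the stretch says where it lies on the way, which is another measure. How high is the climb to it? The calculation gives a barrier in electronic energy above the complex of the two partners at B3LYP-D3(BJ)/ma-def2-SVP (with p functions on hydrogen) in a conductor-like polarizable continuum model of acetonitrile that comes to 16.9 kcal/mol. Computed alongside it is a barrier in electronic energy above the complex of the two partners at ωB97M-V/def2-TZVP//B3LYP-D3(BJ)/ma-def2-SVP (with p functions on hydrogen) in a conductor-like polarizable continuum model of acetonitrile that comes to 22.3 kcal/mol.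

Then we go on along the path and turn back to S1 and Br9 at C8, and at 99% of the stretch of the path in which the bonds change the electronic energy at B3LYP-D3(BJ)/ma-def2-SVP (with p functions on hydrogen) in a conductor-like polarizable continuum model of acetonitrile is 0.8 kcal/mol below the complex of the two partners, with S1-C8 at 1.96 Å (bond order 0.89), C8-Br9 at 3.00 Å (0.05).

At 99% of that stretch the path is not yet at its end: the energy there lies 8.9 kcal/mol above the minimum at the product end of the path. The step comes out with a -9.7 kcal/mol reaction energy in electronic energy between the minima at the two ends of the path at B3LYP-D3(BJ)/ma-def2-SVP (with p functions on hydrogen) in a conductor-like polarizable continuum model of acetonitrile.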